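Student: Which bonds change in this step, and what margin do I keep on its barrier?

Tutor: Start with the groups on the reacting atoms, which the drawing gives in full: `C/[N:4]=[C:1](\c1ccc(F)cc1)[O:6][C:5](C)=O>>C[N:4]([C:1](c1ccc(F)cc1)=[O:6])[C:5](C)=O`. As drawn, from left to right, this step is a Mumm rearrangement. In the reactant, C1 carries a para-fluorophenyl group and is bonded to two heteroatoms: a double bond joins it to N4, a single bond to O6. N4 bears a methyl group as its other substituent. O6 links C1 to C5, the carbonyl carbon of an acetyl group, and the methyl group and carbonyl oxygen of that acetyl group are the remaining partners of C5. The reactant is an isoimide. The product is an imide: N4 holds three carbons, namely its methyl carbon, C1 and C5, and C1 and C5 are both carbonyl carbons. Between the two drawings, one bond forms and one breaks. The new bond is N4-C5, and O6-C5 is lost, with C5 passing from O6 to N4. At C1, C1-O6 rises to a double bond and C1-N4 drops to a single bond.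

A barrier is counted from the reactant at its lowest located minimum; no structure was relaxed in a solvent model: each such model acts on the gas-phase geometries as they are; all barriers rest on electronic energies from B3LYP-D3(BJ)/def2-SVP. In a conductor-like polarizable continuum model of acetonitrile this step's barrier is 17.2 kcal/mol; in the SMD (solvation model based on density) continuum model of acetonitrile it is 16.7 kcal/mol; that makes a shift of -0.5 kcal/mol. Looking at all 155 counted steps of this class, a median shift of -0.5 kcal/mol is found, and a span of -0.8 kcal/mol to -0.3 kcal/mol for eight of ten; this step, itself counted, lies within that span. Turning to a further step of this class, the class's rule gives that step's barrier in the SMD model of acetonitrile as the one in the conductor-like model of acetonitrile less 0.5 kcal/mol, in most cases within 0.3 kcal/mol, the farthest that the span runs from its median; no error of a continuum model is in that margin, only the spread of the shift; more than half of the median shift is margin here (0.3 kcal/mol of 0.5 kcal/mol): the direction carries to a further step, the size much less so. Put to this step, the rule gives 17.2 kcal/mol less 0.5 kcal/mol, or 16.7 kcal/mol: to the tenth the barrier computed in the SMD model of acetonitrile; the barrier in the conductor-like model of acetonitrile, left as it is, lies 0.5 kcal/mol from the value computed in the SMD model of acetonitrile.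

How often such an estimate holds was counted on some computed cases of the class; for further cases it may hold less often.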